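Start with the drawing. `O=[C:9]1[CH2:1][C@@:2](c2cc(F)cc(F)c2)(C(F)(F)F)[O:7]1` is a lactone whose ring has four atoms. By label, C1 is a methylene, C9 is the carbonyl carbon, O7 is the ring oxygen and C2 is a quaternary carbon. C2 carries a trifluoromethyl group and a difluorophenyl ring, and it is bonded to both C1 and O7. C9 is bonded to C1 and O7 and carries the carbonyl oxygen.

Two ways of taking the ring apart can be read straight off that drawing, and each removes one pair of opposite ring bonds. One path is the loss of carbon dioxide, `O=[C:9]1[CH2:1][C@@:2](c2cc(F)cc(F)c2)(C(F)(F)F)[O:7]1>>O=[C:9]=[O:7].Fc1cc(F)cc([C:2](C(F)(F)F)=[CH2:1])c1`. Here C1-C9 and C2-O7 break, C1-C2 rises to a double bond and O7-C9 rises to a double bond. The other path is the loss of a ketene, `O=[C:9]1[CH2:1][C@@:2](c2cc(F)cc(F)c2)(C(F)(F)F)[O:7]1>>O=[C:9]=[CH2:1].Fc1cc(F)cc([C:2](C(F)(F)F)=[O:7])c1`. There C1-C2 and O7-C9 break, C1-C9 rises to a double bond and C2-O7 rises to a double bond. C2 keeps both its substituents either way: it ends up in an alkene beside the carbon dioxide, and in a ketone beside the ketene.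

From these structures the forecaster reasoned that the comparison would turn on the stability of the departing small molecule and on the electronic demand at C2. It reasoned that carbon dioxide would leave as an extremely stable fragment and that ketene would leave as a high-energy one. The forecaster expected that the transition state of decarboxylation would inherit much of this advantage. A ketone flanked by the trifluoromethyl group was thought to be destabilised, and the forecaster argued that the forming carbon-oxygen double bond would therefore gain little. The forecaster thought that the trifluoromethyl group would resist the positive character developing at C2 as C2-O7 breaks, and that the gap between the paths would narrow for that reason. The forecaster expected that the carbon dioxide path would keep the lower barrier, and it guessed a size for that gap.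

Energies are given in electronic energy at ωB97M-V/def2-TZVP//B3LYP-D3(BJ)/def2-SVP in the gas phase, unless something else is named, and a barrier is counted from the reactant at its lowest located minimum. On the order of the two barriers, the blind forecast that the loss of carbon dioxide path would have the lower barrier holds: the barrier in electronic energy above the reactant at its lowest located minimum at ωB97M-V/def2-TZVP//B3LYP-D3(BJ)/def2-SVP in the gas phase on the loss of carbon dioxide path, 47.4 kcal/mol, is lower than that on the loss of a ketene path, 57.6 kcal/mol. The blind forecast of 7.0 kcal/mol for the gap by which the loss of carbon dioxide path would lie below the other, both barriers taken in electronic energy above the reactant at its lowest located minimum at ωB97M-V/def2-TZVP//B3LYP-D3(BJ)/def2-SVP in the gas phase, came out 3.2 kcal/mol too small.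

With the barriers standing, follow each path to its saddle point and look at the bonds. The bond orders are of Wiberg's kind, in the IAO basis, at B3LYP-D3(BJ)/def2-SVP. On the carbon dioxide path the optimised structure has C1-C9 at 1.74 Å and C2-O7 at 2.21 Å at the transition state of the loss of carbon dioxide path. In bond-order terms, C1-C9 has covered 37% of the way to its product bond order, and C2-O7 has covered 81% of the way to its product bond order.

Now the ketene path, where the other pair of ring bonds is breaking. The saddle point there shows C1-C2 at 2.12 Å and O7-C9 at 1.92 Å at the transition state of the loss of a ketene path. In the same terms, C1-C2 has covered 60% of the way to its product bond order, and O7-C9 has covered 67% of the way to its product bond order.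

Back to the energies, now that both paths have been followed. The loss of carbon dioxide path is favoured over the loss of a ketene path, of the paths computed. In numbers, the barrier in electronic energy above the reactant at its lowest located minimum at ωB97M-V/def2-TZVP//B3LYP-D3(BJ)/def2-SVP in the gas phase of the loss of carbon dioxide path lies 10.2 kcal/mol below that of the loss of a ketene path.

How do the two saddle points compare in position along their paths? The transition state of the loss of carbon dioxide path is central, and the transition state of the loss of a ketene path is late. Inside the carbon dioxide path the two breaking bonds can be compared as well, and at the transition state of the loss of carbon dioxide path, C1-C9 is less advanced than C2-O7.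

Next, the products of each path against the shared lactone. The reaction energy in electronic energy between the separate, relaxed molecules of the two sides at ωB97M-V/def2-TZVP//B3LYP-D3(BJ)/def2-SVP in the gas phase on the loss of a ketene path, 32.7 kcal/mol, is higher than that on the loss of carbon dioxide path, -9.6 kcal/mol. One pair of barriers remains. The barrier in electronic energy above the reactant at its lowest located minimum at B3LYP-D3(BJ)/def2-SVP in the gas phase on the loss of carbon dioxide path, 39.3 kcal/mol, is lower than that on the loss of a ketene path, 53.1 kcal/mol.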